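The step is drawn as `Fc1cccc([C:8]#[N+:9][CH-:6]/[CH:4]=[CH:2]\[CH3:7])c1>>Fc1cccc(/[CH:8]=[N:9]/[CH:6]=[CH:4]\[CH:2]=[CH2:7])c1`. On the left, C8 carries an aryl ring with a fluorine meta to the point of attachment. N9, its neighbour, bears the formal positive charge, and C6, the next atom along the chain, bears the formal negative charge. From C6 the chain runs through the vinyl carbons C4 and C2 to the methyl carbon C7, which holds H7. On the right, the former H7 stands on C8 and C7 has become a methylene end. As drawn, from left to right, this step is a [1,6] shift of hydrogen from a methyl group, cis to the dipole on the far carbon of the vinyl group, to the nitrile carbon of a C-vinyl nitrile ylide, giving a 2-azatriene. H7-C7 breaks and H7-C8 forms in the same step. In the drawn structures, C7-C2 rises to a double bond, C4-C6 rises to a double bond, C2-C4 drops to a single bond, and C8-N9 drops from a triple to a double bond.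

How high is the saddle point between these two structures? How far does that figure move with the kind of energy quoted, and from which point is it counted? What follows is electronic energy at ωB97M-V/def2-TZVP on geometries from B3LYP-D3(BJ)/def2-SVP in the gas phase, with each barrier counted from the reactant at its lowest located minimum, wherever nothing else is named. The step then stands with a barrier of 14.5 kcal/mol at ωB97M-V/def2-TZVP//B3LYP-D3(BJ)/def2-SVP in the gas phase, in electronic energy, above the reactant at its lowest located minimum.

Now the kinds of energy, one by one, starting from that bare electronic energy. Zero-point energy is the first term to enter, and with it the step shows a barrier of 12.5 kcal/mol at ωB97M-V/def2-TZVP//B3LYP-D3(BJ)/def2-SVP in the gas phase, in electronic energy with zero-point energy, above the reactant at its lowest located minimum. At B3LYP-D3(BJ)/def2-SVP in the gas phase, electronic energy with zero-point energy in place of electronic energy lowers the barrier, counted from the reactant at its lowest located minimum, by 2.0 kcal/mol.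

The enthalpy of activation is the enthalpy of the saddle point minus that of the reactant, each being the electronic energy plus the zero-point, thermal and pressure-volume terms. For this step the calculation finds a barrier of 11.5 kcal/mol at ωB97M-V/def2-TZVP//B3LYP-D3(BJ)/def2-SVP in the gas phase, in enthalpy, above the reactant at its lowest located minimum. At B3LYP-D3(BJ)/def2-SVP in the gas phase, enthalpy in place of electronic energy lowers the barrier, counted from the reactant at its lowest located minimum, by 3.0 kcal/mol.

Free energy is the next kind, and there the step shows a barrier of 14.8 kcal/mol at ωB97M-V/def2-TZVP//B3LYP-D3(BJ)/def2-SVP in the gas phase, in free energy (harmonic, 1 atm), above the reactant at its lowest located minimum. At B3LYP-D3(BJ)/def2-SVP in the gas phase, free energy (harmonic, 1 atm) in place of electronic energy moves the barrier, counted from the reactant at its lowest located minimum, by 0.3 kcal/mol: the two values count as about the same. The treatment of the low modes comes next, with a barrier of 14.1 kcal/mol at ωB97M-V/def2-TZVP//B3LYP-D3(BJ)/def2-SVP in the gas phase, in free energy (low modes after Grimme, 1 atm), above the reactant at its lowest located minimum. At B3LYP-D3(BJ)/def2-SVP in the gas phase, free energy (low modes after Grimme, 1 atm) in place of electronic energy moves the barrier, counted from the reactant at its lowest located minimum, by 0.4 kcal/mol: the two values count as about the same. The standard state is the last setting to change. The harmonic treatment then gives a barrier of 14.8 kcal/mol at ωB97M-V/def2-TZVP//B3LYP-D3(BJ)/def2-SVP in the gas phase, in free energy (harmonic, 1 M), above the reactant at its lowest located minimum. The treatment of the low modes then gives a barrier of 14.1 kcal/mol at ωB97M-V/def2-TZVP//B3LYP-D3(BJ)/def2-SVP in the gas phase, in free energy (low modes after Grimme, 1 M), above the reactant at its lowest located minimum.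

From where is all of this counted? One molecule reacts here, and the zero is a minimum of that molecule. The reactant end of the path is a starting point of its own, and the step there shows a barrier of 13.3 kcal/mol at ωB97M-V/def2-TZVP//B3LYP-D3(BJ)/def2-SVP in the gas phase, in electronic energy, above the minimum at the reactant end of the path.

Where does the step lead? It closes with a reaction energy of -18.6 kcal/mol at B3LYP-D3(BJ)/def2-SVP in the gas phase, in electronic energy, between the minima at the two ends of the path. The same two minima carry a reaction energy of -23.3 kcal/mol at ωB97M-V/def2-TZVP//B3LYP-D3(BJ)/def2-SVP in the gas phase, in electronic energy, between the minima at the two ends of the path.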